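Note to self, one radical step: `N(C(=O)C)[C@@H](C)C#Cc1sc(O[c:6]2[cH:9][cH:1]ccc2)nc1.[CH3:2]>>C1=CC=[CH:1][C@H:9]([CH3:2])[C:6]1Oc1sc(C#C[C@H](C)NC(C)=O)cn1`.

First thought on seeing these structures: the forecaster pictured a methyl radical adding to an unactivated aromatic carbon. Reading the drawing, the ring is six-membered, C6 carries the ether oxygen, and C9 is bonded to C6 and C1. In the product, the methyl carbon C2 is bonded to C9. The drawing shows an attack of a small carbon radical at a carbon of a six-membered aromatic ring.

The forecaster reasoned that attack at C9 would cost the ring its aromatic stabilization. It reasoned that a ring radical would form, with spin shared over C6 and other ring positions. The thiazole ring, the alkyne and the amide side chain should act only weakly from their remote positions. The forecaster judged plain benzene the reference case, where the new carbon-carbon sigma bond should offset that loss. Polar effects should be small because methyl should be a nearly neutral, slightly nucleophilic radical. Spin on C6 should gain slight extra stabilization from the oxygen lone pair. The forecaster reasoned that the thiazole would draw on that lone pair and weaken the donation. It reasoned that the ring would then be a little less electron-rich, and that this would suit methyl. The neighbouring aryloxy group should get in the way only a little because the methyl radical should need little room. The forecaster concluded that these effects would bring the barrier slightly below that of benzene, and that dispersion attraction in the large substrate would trim it a little further. For the geometry, the forecaster expected an early transition state, and it reasoned that the forming C9-C2 bond would be long there.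

Now the computed side. The zero is the separate molecules, in gas-phase electronic energy. OrbMol v2 (a neural network potential) provided energies and structures.

How high is the climb? The calculation arrives at a barrier that comes to 8.6 kcal/mol. The blind forecast of 8.0 kcal/mol for the barrier turned out 0.6 kcal/mol too low. For the step as a whole, the molecules show a reaction energy that comes to -16.8 kcal/mol between the isolated, relaxed molecules of the two sides. The path was followed from a single initial conformer.

Now the ring bonds on either side of C9. The reactant shows C6-C9 measuring 1.38 Å at the reactant end and a C9-C1 distance of 1.39 Å at the start of the path. The saddle point has a C6-C9 separation of 1.41 Å at the saddle and a C9-C1 distance of 1.41 Å at the transition state. The product carries C6-C9 measuring 1.50 Å at the path's end, a C9-C1 distance of 1.50 Å at the path's product end and a C9-C2 distance of 1.54 Å at the end of the path.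

For the new bond, the saddle point shows C9-C2 at 2.18 Å in the transition structure. The guess of 2.28 Å for C9-C2 proved 0.10 Å too long. The potential was built to copy ωB97M-V with def2-TZVPD. The energy of the separated reactants was raised by four tenths of a kcal/mol, a shift fitted to DFT on like steps.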